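The bonds to be made and broken stand between the labelled atoms of `C/[C:9](O)=[C:1](N)\[C:6](O)=[CH:2]/C>>C[C@@:9]1(O)[C:1](N)=[C:6](O)[C@@H:2]1C`. The class of this step gathers steps that start from one molecule, drawn from a public data set and recomputed alike, in each of which, as here, a carbon-carbon bond forms, a carbon-carbon single bond becomes a double bond and two carbon-carbon double bonds become single bonds. The sorting looks at the changing bonds and at which of them share an atom, at nothing beyond in the molecule; the members hold up to 10 non-hydrogen atoms. C9-C2 is the new bond, and it joins the two ends of the carbon chain C9, C1, C6, C2. The reactant is an open-chain diene: C9 and C1 share one double bond, C6 and C2 share the other, and a single bond links C1 to C6. Both double bonds are drawn with defined geometry. C9 carries a hydroxyl group and a methyl group, C1 an amino group, C6 a hydroxyl group, and C2 a hydrogen and a methyl group. In the step C1-C9 drops to a single bond, C6-C2 drops to a single bond, and C6-C1 rises to a double bond. The product is a ring of four carbons whose one double bond lies between C1 and C6, the carbons that bear the amino and hydroxyl groups. C9 and C2 are now saturated ring carbons and stereocentres, C9 with its hydroxyl and methyl groups, C2 with its hydrogen and methyl group. Barriers from the minimum at the reactant end of the path, in electronic energy, in the gas phase, on geometries optimised at B3LYP-D3(BJ)/def2-SVP. From M06-2X/def2-TZVP to ωB97M-V/def2-TZVP this step's barrier goes from 41.3 kcal/mol to 39.1 kcal/mol: by -2.2 kcal/mol. For that change the class's median is -1.5 kcal/mol over 388 steps computed alike; eight of ten lie between -1.9 kcal/mol and -1.1 kcal/mol; this step lies under the lower end of that span. Take the barrier at M06-2X/def2-TZVP of a next step computed alike and add the median of its class; the barrier at ωB97M-V/def2-TZVP should lie within 0.4 kcal/mol of that: in the class itself that held for eight of ten or more of the steps. Left as it stands, this step's 41.3 kcal/mol at M06-2X/def2-TZVP lies 2.2 kcal/mol from its barrier at ωB97M-V/def2-TZVP; adding the median gives 39.8 kcal/mol and leaves 0.7 kcal/mol: outside the allowance. This step belongs to the 388 steps counted.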